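The starting ether `N#Cc1ccc([C@@H:7]([O:6][CH:4]=[CH2:8])[CH:1]=[CH2:2])cc1` carries three groups on C7: a phenyl ring with a cyano group at its para position, the ether oxygen O6, and the vinyl group that begins at C1. O6 is also bonded to C4 of a second vinyl group, whose methylene end is C8. The chain C2, C1, C7, O6, C4, C8 can close on itself, and in every path the same changes occur: C8-C2 forms and O6-C7 breaks, while C7-C1 rises to a double bond, C4-O6 rises to a double bond, and C1-C2 and C8-C4 each drop to a single bond. The product is an aldehyde with a new alkene next to the aryl ring. The fork lies in the shape of the ring of six reacting atoms, chair or boat, and in the alkene geometry: the chair Z-alkene and boat Z-alkene paths give `N#Cc1ccc(/C=C\CCC=O)cc1`, the chair E-alkene and boat E-alkene paths give `N#Cc1ccc(/C=C/CCC=O)cc1`.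

From the structures alone, the forecaster reasoned that the aryl group would help the breaking bond in every geometry alike, so that the ranking should depend on ring shape and aryl position. A chair was expected to keep the reacting ends staggered and to avoid the eclipsing of the two chain halves that a boat would impose, so both chairs should lie below both boats. The forecaster argued that an aryl group in a pseudo-equatorial place would lead to the E-alkene, and that a pseudo-axial place, leading to the Z-alkene, should push the ring toward the hydrogens of the vinyl ether side. The same reasoning was expected to apply within the boat pair.

For the energies, what follows is electronic energy at ωB97M-V/def2-TZVP on geometries from B3LYP-D3(BJ)/def2-SVP in the gas phase wherever nothing else is named, with each barrier counted from the reactant at its lowest located minimum. On the ranking, the blind forecast that the barriers would rise in the order the chair E-alkene path, the chair Z-alkene path, the boat E-alkene path and the boat Z-alkene path holds: in rising order of the barrier in electronic energy above the reactant at its lowest located minimum at ωB97M-V/def2-TZVP//B3LYP-D3(BJ)/def2-SVP in the gas phase: the chair E-alkene path, 30.5 kcal/mol; the chair Z-alkene path, 32.0 kcal/mol; the boat E-alkene path, 35.5 kcal/mol; the boat Z-alkene path, 36.8 kcal/mol. Of the two chairs, the barrier in electronic energy above the reactant at its lowest located minimum at ωB97M-V/def2-TZVP//B3LYP-D3(BJ)/def2-SVP in the gas phase of the chair Z-alkene path lies 1.5 kcal/mol above that of the chair E-alkene path, and the chair E-alkene path is favoured over the chair Z-alkene path, of the paths computed. Across the chair and boat shapes with the same alkene, the barrier in electronic energy above the reactant at its lowest located minimum at ωB97M-V/def2-TZVP//B3LYP-D3(BJ)/def2-SVP in the gas phase of the boat E-alkene path lies 5.0 kcal/mol above that of the chair E-alkene path.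

The next question is what sets the four saddle points apart. For the forming bond the optimised structures stand in rising order of the length of C8-C2 at the transition state: the chair Z-alkene path, 2.44 Å; the boat Z-alkene path, 2.50 Å, and the chair E-alkene path, 2.50 Å, about the same; the boat E-alkene path, 2.61 Å. The breaking bond comes out in rising order of the length of O6-C7 at the transition state: the chair E-alkene path, 1.94 Å, and the chair Z-alkene path, 1.94 Å, about the same; the boat Z-alkene path, 2.00 Å, and the boat E-alkene path, 2.01 Å, about the same. For how far each bond has changed, by bond order is meant the Wiberg bond order in the IAO basis, at B3LYP-D3(BJ)/def2-SVP. In the chair E-alkene path, C8-C2 has covered 25% of the way to its product bond order at the transition state of the chair E-alkene path, and O6-C7 has covered 56% of the way to its product bond order. In the boat E-alkene path, C8-C2 has covered 21% of the way to its product bond order at the transition state of the boat E-alkene path, and O6-C7 has covered 62% of the way to its product bond order. On position along the path, the transition state is central in all four paths. Does the O6-C7 distance at the transition state go along with the barrier?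

Among the four paths, in every pair that differs in both, the lower barrier in electronic energy above the reactant at its lowest located minimum at ωB97M-V/def2-TZVP//B3LYP-D3(BJ)/def2-SVP in the gas phase goes with the shorter O6-C7 distance at the transition state; in two further pairs the barrier differs though that distance does not.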